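`Br[C:8]#[N+:4][O-:5].CCOC(=O)[C:7]#[CH:6]`

Two new bonds have to be made, C8-C6 and O5-C7, in `Br[C:8]#[N+:4][O-:5].CCOC(=O)[C:7]#[CH:6]>>CCOC(=O)[c:7]1[o:5][n:4][c:8](Br)[cH:6]1`. Nothing is drawn as breaking outright, but C8-N4 and C6-C7 are triple bonds in the reactants and ring bonds in the product. O5 is bonded to C7, the carbon with the ester group, and C8 keeps its bromine. Read round the product, C7, O5, N4, C8 and C6 make a five-membered ring.

As drawn, from left to right, this step is a 1,3-dipolar cycloaddition of a nitrile oxide to an alkyne.

The drawing fixes the two ends of the step and says nothing of the height between them. So what has to be known? Where does the saddle point lie, and when somebody quotes the barrier, which energy is meant, and counted from where?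

For the energies, here the level is ωB97M-V/def2-TZVP//B3LYP-D3(BJ)/def2-SVP in the gas phase, energies are told in electronic energy and a barrier is measured from the separated molecules, save where something else is named. On that footing the calculation finds a 10.2 kcal/mol barrier above the separated molecules, in electronic energy at ωB97M-V/def2-TZVP//B3LYP-D3(BJ)/def2-SVP in the gas phase. Does the vibrational energy at the zero point alter this? Counting zero-point energy, the step shows a 10.5 kcal/mol barrier above the separated molecules, in electronic energy with zero-point energy at ωB97M-V/def2-TZVP//B3LYP-D3(BJ)/def2-SVP in the gas phase. What of the thermal terms? As enthalpy, the climb comes out as a 9.9 kcal/mol barrier above the separated molecules, in enthalpy at ωB97M-V/def2-TZVP//B3LYP-D3(BJ)/def2-SVP in the gas phase. How far has that moved from the electronic value? The barrier, counted from the separated molecules, moves by 0.3 kcal/mol when enthalpy takes the place of electronic energy at B3LYP-D3(BJ)/def2-SVP in the gas phase: the two values count as about the same.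

The free energy of activation is the difference in Gibbs free energy between the saddle point and the separated molecules at a given temperature and standard state, the quantity that enters the rate equation. Which value does it take here? The harmonic treatment gives a 21.8 kcal/mol barrier above the separated molecules, in free energy (harmonic, 1 atm) at ωB97M-V/def2-TZVP//B3LYP-D3(BJ)/def2-SVP in the gas phase. Seen as a shift, the barrier, counted from the separated molecules, rises by 11.6 kcal/mol when free energy (harmonic, 1 atm) takes the place of electronic energy at B3LYP-D3(BJ)/def2-SVP in the gas phase. Can the low modes be trusted as they stand? The treatment after Grimme gives a 22.4 kcal/mol barrier above the separated molecules, in free energy (low modes after Grimme, 1 atm) at ωB97M-V/def2-TZVP//B3LYP-D3(BJ)/def2-SVP in the gas phase. Does the standard state matter as well? The harmonic treatment at the other standard state gives a 19.9 kcal/mol barrier above the separated molecules, in free energy (harmonic, 1 M) at ωB97M-V/def2-TZVP//B3LYP-D3(BJ)/def2-SVP in the gas phase. The treatment after Grimme there gives a 20.5 kcal/mol barrier above the separated molecules, in free energy (low modes after Grimme, 1 M) at ωB97M-V/def2-TZVP//B3LYP-D3(BJ)/def2-SVP in the gas phase.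

All of these describe one saddle point. Where does the step lead? The step has a -84.0 kcal/mol reaction energy between the minima at the two ends of the path, in electronic energy at B3LYP-D3(BJ)/def2-SVP in the gas phase. It also has a -90.1 kcal/mol reaction energy between the minima at the two ends of the path, in electronic energy at ωB97M-V/def2-TZVP//B3LYP-D3(BJ)/def2-SVP in the gas phase.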